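The forecaster thought at once of a fragmentation when it saw `C/C=C\C=O` on one side and `C#CC` with `C=O` on the other. With labels the step reads `C/[CH:9]=[CH:3]\[CH:7]=O>>C[C:9]#[CH:3].O=[CH2:7]`. In the reactant H9 is bonded to C9, the carbon that also carries the methyl group, and C3 carries the aldehyde carbon C7. In the products the former H9 is bonded to C7 in one molecule, and C9 and C3 belong to the other. Between the two drawings C7-H9 forms, C9-H9 breaks and C7-C3 breaks. The reacting atoms H9, C9, C3 and C7 make a ring of four atoms at the transition state.

The forecaster reasoned that an elimination through such a small ring, at a vinylic position, should be electronically unfavourable. It reasoned further that H9 would have to leave a strong vinylic bond, and that the aldehyde fragment would have to swing over toward C9. The forecaster argued from related eliminations of unsaturated aldehydes when it fixed its value for the barrier. To the forecaster the methyl group on C9 should change little in this estimate.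

For the geometry, the forecaster pictured the aldehyde fragment as largely detached from C3 and pulling H9 off C9. It expected H9 to be fairly advanced in its transfer, with the old bond to C9 clearly stretched. The new bond to C7 should, in the forecaster's view, remain longer than in the finished product. The forecaster assumed that the tight ring would keep both distances to H9 long, and it guessed the same value for the two. The forecaster judged the products to be the costlier side, and from this and the advanced cleavage it expected a late transition state.

The saddle point and the energies are the RGD1 data set's: electronic energies at B3LYP-D3/TZVP in the gas phase, each side as the set optimised it, each molecule on its own. The set assigned the saddle point to this reaction with a trained classifier and reports no path followed from it at a DFT level. Bond orders (Wiberg, IAO basis) and IAO charges are ours, at B3LYP-D3(BJ)/def2-SVP on the set's geometries.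

The hydrogen is the natural place to begin. On the side of the aldehyde carbon, the optimised saddle point has a C7-H9 distance of 1.25 Å at the transition state. For this new bond, the forecast of 1.45 Å for C7-H9 is 0.20 Å longer than the calculated value. On the side of the carbon that gives the hydrogen up, the same structure shows a C9-H9 distance of 1.70 Å. The forecast of 1.45 Å for C9-H9 is 0.25 Å shorter than the calculated value.

The carbon-carbon bond to the aldehyde group comes next, and the geometry has a C7-C3 distance of 1.68 Å. The bond orders put these lengths on a common scale: the bond order of C7-C3 at the transition state, 0.68, is larger than that of C9-H9, 0.20. Beside them stands C7-H9 with a bond order of 0.63 at the transition state. Expressed as shares of each bond's whole change, C7-H9 has made 69% of its change in bond order, and C9-H9 has made 79% of its change in bond order. For the third bond, C7-C3 has made 37% of its change in bond order. The aldehyde fragment is thus less detached from C3 than the forecaster pictured. Over the set, the three forming and breaking bonds have made 61% of their change in bond order on average. As to where the saddle point lies between the two sides: the blind forecast that the transition state would be late holds: the saddle point is late.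

Now the energies. For the step as written the calculation finds a 46.9 kcal/mol reaction energy. The back reaction, from the alkyne and the small aldehyde, faces a 47.2 kcal/mol reverse barrier above the separate products. In the forward direction the saddle point means a barrier above the reactant that comes to 94.1 kcal/mol. On that height, the blind forecast of 95.0 kcal/mol for the barrier lies 0.9 kcal/mol over the calculated value and counts as a hit.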